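Which bonds have to be made and broken, label by label, in `C/[CH:6]=[CH:1]/[CH:2]=[CH:7]/C.C=C[CH:9]=[O:3]>>C=C[C@H:9]1[C@H:6](C)[CH:1]=[CH:2][C@H:7](C)[O:3]1`? As drawn, from left to right, this step is a hetero-Diels-Alder reaction of a diene with a heterodienophile.

Take the two molecules one at a time. What is the left-hand one? It is a chain of six carbons, and you can read its four inner carbons in order: C6, C1, C2, C7. Its two double bonds, both drawn trans, are C6-C1 and C2-C7; C1-C2 is the single bond between them, and a methyl group sits on each of C6 and C7. And the right-hand molecule? It is an aldehyde: C9 carries a hydrogen, a double bond to O3 and a vinyl group, and that vinyl group stands unchanged in the product as drawn.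

Now connect them. At one end, C6-C9 forms; at the other, C7-O3 forms. Does any bond break outright? No: C6-C1, C2-C7 and C9-O3 each drop to a single bond, and C1-C2 rises to a double bond. In the calculation the transition state is exo, and its reacting atoms form a ring of six atoms.

What do you get? A ring of six atoms closed through O3, with C1-C2 as its double bond. C9 now bears the ring oxygen, the vinyl group and a hydrogen, C6 and C7 each keep a methyl group and a hydrogen, and all three are drawn as stereocentres.

Gas phase, electronic energies, barriers from the separated molecules; the geometries come from B3LYP-D3(BJ)/def2-SVP. Between B3LYP-D3(BJ)/def2-SVP and ωB97M-V/def2-TZVP this step's barrier moves by +5.2 kcal/mol: from 20.2 kcal/mol to 25.4 kcal/mol. Eight of ten of the 638 steps of its class computed alike show a move between +1.3 kcal/mol and +9.4 kcal/mol, with a median of +5.2 kcal/mol: this step lies inside that span. What to allow for on a next step of this class computed alike: 4.2 kcal/mol around the barrier at B3LYP-D3(BJ)/def2-SVP with the class's median added, as in eight of ten or more of these steps. Tried on this step: 25.4 kcal/mol expected, 25.4 kcal/mol found at ωB97M-V/def2-TZVP: off by 0.0 kcal/mol, inside the allowance.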